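Question: what happens in the step `C=[C:4](O[C:5](C)=[CH2:1])[CH:6]=O>>C=[C:4]1O[C:5]1(C)[CH2:1][CH:6]=O`, and what does its barrier say for a next step of its class?

Two bonds have to be made, C4-C5 and C6-C1, and one has to be broken, C4-C6, while C5-C1 drops to a single bond.

A class means here the same pattern of bonds that form, break or change their order, between the same elements; its members are steps of two public data sets, computed anew.

The reactant is an open-chain ether in which one oxygen links two carbons, C4 and C5, each of them part of a carbon-carbon double bond. C4 carries a terminal methylene group through its double bond, and it also carries the formyl group, whose carbon is C6. C6 bears one hydrogen and a double bond to oxygen. C5 carries a methyl group and is joined by its double bond to C1, a terminal methylene carbon with two hydrogens. As drawn, C4 and C5 are linked only through the oxygen, and C1 and C6 stand at the two ends of a five-atom chain that runs through C5, the oxygen and C4.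

At the saddle point the reacting atoms C4, C5, C1 and C6 form a ring of four atoms.

The formyl group passes from C4 to C1, and no hydrogen changes its atom. The new feature of the product is a three-membered ring made of C4, C5 and the oxygen. C4 keeps its terminal methylene group, and C5 now bears the methyl group and a methylene link, C1, to the formyl carbon C6.

On geometries from B3LYP-D3(BJ)/def2-SVP throughout: electronic energies in the gas phase, with barriers from the minimum at the reactant end of the path.

73.4 kcal/mol at B3LYP/def2-SVP, 73.1 kcal/mol at B3LYP-D3(BJ)/def2-SVP: this step's barrier moves by -0.3 kcal/mol between the two.

The class's own record, 256 steps computed alike: a median move of -0.5 kcal/mol, eight of ten from -1.8 kcal/mol to +0.2 kcal/mol: this step lies inside that span.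

A small median move, -0.5 kcal/mol: what counts on a next step of this class computed alike is the allowance, 1.3 kcal/mol around the barrier at B3LYP/def2-SVP with the median added: it held in eight of ten or more of these steps.

On this step itself 73.4 kcal/mol with the median added gives 72.9 kcal/mol, 0.2 kcal/mol from the 73.1 kcal/mol at B3LYP-D3(BJ)/def2-SVP: within that allowance; without the median added the miss is 0.3 kcal/mol; this step is itself among the 256 steps counted.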